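Every bond stays in place across this step, and the end carries the same atoms in the same order as the start: `N#CCC(Nc1c(NCc2c[cH:4][c:3]([C@@H:1]3CCC[CH2:8][N:5]3[C:6]([O:2]C)=[O:7])cc2)nccc1C)=O`. The stereocentre at C1 keeps its hand, the piperidine ring stays whole, and the aromatic arm stays attached. The part that moves is the methyl carbamate on the ring nitrogen. C6 carries the carbonyl oxygen O7 and the methoxy oxygen O2, and it is bonded to N5, which belongs to the piperidine ring. N5 has as ring neighbours C8, a methylene, and C1, a methine that also bears a benzene ring through C3. C4 is the aromatic carbon beside C3. At the opposite end of that benzene ring, a methylene and an amine lead to a pyridine ring with a methyl group and a cyanoacetamide group, and these lie away from C6-N5. The motion is a rotation around the carbon-nitrogen bond of a carbamate. The drawing leaves several things open. Which neighbour of N5 faces O7 at each end of the turn? What happens to the length of C6-N5 on the way over? Does N5 keep its geometry? Does C6-O2 feel the motion? Does the benzene ring stay put, or does it swing on its bond to C1? And what does the crossing cost? The geometries and energies were taken from a neural network potential named OrbMol v2. Begin with the ends of the turn. In the first minimum C1 stands on the side of O7, and in the second minimum C8 does. The torsion angle O7-C6-N5-C8 passes from about 175° in the first minimum to 70° at the saddle point and to about 20° in the second minimum. The torsion angle O7-C6-N5-C1 passes from about 5° in the first minimum to -55° in the transition state and to about 170° in the second minimum. At the saddle point C1 and C8 straddle the carbonyl plane and lean toward O7. Now the bond itself. At the transition state C6-N5 stands at 1.42 Å; it is 1.36 Å in the first minimum and 1.37 Å in the second minimum. In the first minimum the angle sum at N5 is 359°, at the saddle point about 335°, in the second minimum 352°. In the first minimum C6-O2 is 1.35 Å, at the saddle point 1.33 Å, in the second minimum 1.35 Å. OrbMol v2 approximates ωB97M-V/def2-TZVPD. Next comes the aryl group on C1. A turn about C1-C3 comes with the motion. In the first minimum the dihedral angle N5-C1-C3-C4 is about 170°, at the transition state 124°, in the second minimum about 45°. Numbers mean gas-phase electronic energy, counted from the starting minimum, where nothing else is named. The crossing meets a 12.8 kcal/mol barrier in electronic energy. The path was traced from a single initial conformer. Counted from the start, the final form is 3.5 kcal/mol higher in electronic energy. That leaves 9.3 kcal/mol in electronic energy for the reverse step. Adding thermal terms gives 13.3 kcal/mol as the free energy of activation at 298 K and one atmosphere (low modes after Grimme). In free energy at 298 K the end lies at 3.9 kcal/mol against the start. Only one of the two ways over the top was followed.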